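Bonds to make in `O=[C:8]=[CH:6]F.O=[C:1]=[CH:9]Br>>O=[C:8]1[C@@H:6](F)[C:1](=O)[C@H:9]1Br`: C6-C1 and C8-C9, while C6-C8 and C9-C1 each drops to a single bond. As drawn, from left to right, this step is a [2+2] cycloaddition of two ketenes to a cyclobutane-1,3-dione. One partner is fluoroketene: C8 is its carbonyl carbon, double-bonded to oxygen and to C6, and C6 carries one hydrogen and the fluorine. The other is bromoketene: C1 is its carbonyl carbon, double-bonded to oxygen and to C9, and C9 carries one hydrogen and the bromine. Each new bond joins the halogen-bearing carbon of one ketene to the carbonyl carbon of the other. Going round the four-membered ring of the product, the atoms run C8, C6, C1, C9. Both C6 and C9 are stereocentres in the product as drawn. Every structure stays as optimised in the gas phase; a solvent model changes the energy alone; as its zero a barrier has the separated molecules; the level is B3LYP-D3(BJ)/def2-SVP throughout, and the kind of energy is electronic. This step has a barrier of 7.0 kcal/mol in the gas phase and one of 2.2 kcal/mol in a conductor-like polarizable continuum model of acetonitrile, and the shift is -4.8 kcal/mol. Among the steps counted for the class, 45 in all, the shift of the barrier has -4.7 kcal/mol as its median and -6.5 kcal/mol to -3.3 kcal/mol as the span of eight in ten; this step does not belong to those counted and lies within that span. Should a further step of the class come up, its barrier in the gas phase less 4.7 kcal/mol stands for the one in the conductor-like model of acetonitrile, in most cases within 1.8 kcal/mol, the span's greatest distance from the median; the margin takes up the spread of the shift: how near a continuum model comes to a real solvent is another matter. Taking this step as the case, 7.0 kcal/mol less 4.7 kcal/mol is 2.3 kcal/mol; the barrier computed in the conductor-like model of acetonitrile is 2.2 kcal/mol; the gap, 0.1 kcal/mol, lies inside the margin; with nothing taken off the gap would be 4.8 kcal/mol.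

How often such an estimate holds was counted on some computed cases of the class; for further cases it may hold less often.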